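Let us put the step on the board: `c1cccc2[c:6]1[CH:4]N(C([C@@H](CSC(C)=O)C)=O)C2.c1ccccc1S([CH:3]=[CH2:7])(=O)=O>>c1c[c:6]2c(cc1)CN(C(=O)[C@@H](CSC(=O)C)C)[C@@H:4]2[CH2:7][CH:3]S(=O)(=O)c1ccccc1`.

The forecaster thought of the radical at C4 before anything else. It reasoned that this carbon sat next to both the fused benzene ring and the amide nitrogen. The forecaster concluded that the spin should spread into the ring through C6 and that the nitrogen lone pair should help somewhat. It judged this radical fairly stabilised and nucleophilic. The forecaster assumed that the sulfonyl group would make the alkene electron-poor, and it expected polar charge transfer to assist the transition state. It expected attack at the unsubstituted terminal carbon C7 and the new unpaired electron on C3. The forecaster thought the sulfonyl group would repay only part of the stabilisation lost at C4, so the step should release energy only modestly. It pictured an early to intermediate transition state. The forecaster expected C4-C7 there to be slightly shorter than for a highly reactive alkyl radical because this radical should be stabilised. The forecaster reasoned that an ordered transition state would cost further entropy on top of the electronic barrier, and it expected the loss of soft intermolecular modes to add to that cost.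

Now we turn to the drawing itself. The substrate carries its unpaired electron on C4, a ring carbon bonded to the nitrogen and to C6. The phenyl vinyl sulfone joins C3 and C7 by a double bond, with sulfur on C3. One bond forms, C4-C7, and in the drawn product C7-C3 becomes a single bond.

Before any energy goes on the board, gas-phase free energy (Grimme's treatment of low modes, 298 K, 1 atm) is meant, counted from the two partners' complex. The neural network potential OrbMol v2 yielded both energies and geometries. As drawn, the step is an addition of a carbon radical to an alkene with an acceptor group.

We take the forming bond now. The optimised structure shows C4-C7 of length 2.10 Å at the transition state. The guess of 2.28 Å for C4-C7 turned out 0.18 Å too long. Our next entry is C4-C7 at 1.55 Å in the path's last minimum.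

We give the former double bond a column of its own on the board, with C7-C3 measuring 1.32 Å at the reactant end of the path, C7-C3 at 1.37 Å at the transition state and C7-C3 at 1.48 Å at the path's end. Beside it we write the bond from C4 into the benzene ring, with C6-C4 of length 1.41 Å at the start of the path, C6-C4 at 1.46 Å at the transition state and C6-C4 at 1.51 Å at the product end of the path.

Now we come to the energies. For the step as a whole the computation yields a -4.7 kcal/mol reaction energy, from start to end of the path. That leaves the height of the saddle point, where we write a 15.9 kcal/mol barrier. The blind guess of 10.0 kcal/mol for the barrier ended up 5.9 kcal/mol too low. Just one starting arrangement and conformer of the partners was followed. The potential approximates ωB97M-V with def2-TZVPD.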